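What sits on and next to the reacting atoms can be read from the drawing: `COC(=O)C[C:8]#[N+:7][S-:4].C/[CH:1]=[CH:9]/OC(F)(F)F>>COC(=O)C[C:8]1=[N:7][S:4][C@H:1](C)[C@H:9]1OC(F)(F)F`. As drawn, from left to right, this step is a 1,3-dipolar cycloaddition of a nitrile sulfide to an alkene. In the nitrile sulfide, C8 is joined by a triple bond to N7, which carries a formal positive charge, and N7 is joined to S4, which carries a formal negative charge. The only substituent on C8 is a methylene group, and that methylene group bears a methyl ester. The alkene has a different substituent at each end. C9 bears one hydrogen and the oxygen of a trifluoromethoxy group, while C1 bears one hydrogen and a methyl group, and these two substituents are drawn trans across the C9-C1 double bond. Two bonds form: C8-C9 joins the nitrile carbon to the oxygen-bearing alkene carbon, and S4-C1 joins the sulfur to the methyl-bearing alkene carbon. C9-C1 drops to a single bond, and C8-N7, drawn triple in the reactant, is drawn double in the product. The product carries no formal charge on N7 or S4. Its five-membered ring consists of C8, N7, S4, C1 and C9, with stereocentres at C1 and C9. Barriers are heights above the separated molecules; the geometries are those optimised in the gas phase, and a solvent model enters by single-point energies on them; one level serves throughout, B3LYP-D3(BJ)/def2-SVP, and the energies are electronic. This step has a barrier of 4.5 kcal/mol in the gas phase and one of 6.2 kcal/mol in a conductor-like polarizable continuum model of toluene; that makes a shift of +1.7 kcal/mol. In the class as counted, 570 steps, the same change of medium shifts the barrier by +1.4 kcal/mol in the median, and by +0.9 kcal/mol to +2.3 kcal/mol in eight of ten; this step is one of the counted; it lies within that span. As for a further step of this class, add 1.4 kcal/mol to its barrier in the gas phase to estimate the one in the conductor-like model of toluene; the margin on that is 0.9 kcal/mol, the farthest that the span runs from its median; what the margin covers is the shift's spread among the counted steps, not a model's error; with 0.9 kcal/mol of margin on 1.4 kcal/mol, eight cases of ten share the sign of the shift, while its size runs from +0.9 kcal/mol to +2.3 kcal/mol. Worked through for this step, 4.5 kcal/mol plus 1.4 kcal/mol equals 5.9 kcal/mol, while the conductor-like model of toluene gives 6.2 kcal/mol, a distance of 0.3 kcal/mol, inside the margin; had nothing been added, 1.7 kcal/mol would lie between the two.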